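Start with the groups on the reacting atoms in `CC(=O)[N-:8][N+:5](C)=[CH2:2].C/[CH:7]=[CH:9]\C=O>>CC(=O)[N:8]1[N:5](C)[CH2:2][C@@H:7](C)[C@H:9]1C=O`. As drawn, from left to right, this step is a 1,3-dipolar cycloaddition of an azomethine imine to an alkene. In `[CH2:2]=[N+:5](C)[N-:8]C(C)=O`, N8 carries the acetyl group and the formal negative charge. Its neighbour N5 carries a methyl group and the formal positive charge, and a double bond joins N5 to C2, a methylene end. The alkene `C/[CH:7]=[CH:9]\C=O` is cis-disubstituted: C7 carries a methyl group, C9 carries a formyl group, and each has one hydrogen. Two bonds form, C2-C7 and N8-C9. C2-N5 drops to a single bond, and C7-C9 drops to a single bond as well. The product `CC(=O)[N:8]1[C@H:9](C=O)[C@H:7](C)[CH2:2][N:5]1C` is an uncharged five-membered ring with two adjacent nitrogens, and C7 and C9 are new stereocentres. The transition state in the calculation is exo, with the formyl group as the reference group. It is also s-cis, with the oxygen of the formyl group on the same side of its bond to C9 as the double bond C7-C9. Barriers from the separated molecules, in electronic energy, in the gas phase, on geometries optimised at B3LYP-D3(BJ)/def2-SVP. This step's barrier is 4.2 kcal/mol at B3LYP-D3(BJ)/def2-SVP and 10.6 kcal/mol at ωB97M-V/def2-TZVP: it moves by +6.4 kcal/mol. In its class the 339 steps computed alike have a median move of +5.8 kcal/mol; eight of ten of those steps lie between +4.4 kcal/mol and +7.4 kcal/mol: this step lies inside that span. For a next step computed alike, put the ωB97M-V/def2-TZVP barrier at the B3LYP-D3(BJ)/def2-SVP barrier plus the class's median, allowance 1.6 kcal/mol: eight of ten or more of the counted steps lay inside. Before anything is added, this step's two barriers stand 6.4 kcal/mol apart; adding the median gives 10.0 kcal/mol and leaves 0.6 kcal/mol: within the allowance. None of the 339 steps counted is this step.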